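In `C1C[C:3](=[O+:4][O-:1])C1>>C1C[C:3]2(C1)[O:1][O:4]2`, the reacting carbon C3 is a member of a four-membered carbocycle, and its two ring neighbours are methylene groups. As drawn, from left to right, this step is a closure of a carbonyl oxide to a dioxirane. C3 carries no hydrogen. Outside the ring, C3 is joined by a double bond to O4, which bears a formal positive charge. O4 in turn holds the terminal oxygen O1, which bears a formal negative charge. O1 has no bond to C3 in the reactant. The new bond of the step is C3-O1, and C3-O4 drops to a single bond. The product has a three-membered ring of C3, O1 and O4, spiro-joined to the carbocycle at C3; both formal charges are gone, and C3 bears four single bonds. One level throughout, B3LYP-D3(BJ)/def2-SVP, gas phase, geometries and harmonic frequencies included; in this class one molecule passes through the saddle point; each barrier is taken from the reactant at its lowest located minimum. A barrier with zero-point energy is the electronic barrier plus the change in the energy that vibrations retain at absolute zero. This step shows 19.6 kcal/mol as electronic barrier and 18.8 kcal/mol with zero-point energy, hence a correction of -0.8 kcal/mol. The corrections of 32 counted steps of the class have a median of -0.9 kcal/mol; four fifths lie from -1.4 kcal/mol to -0.7 kcal/mol; the step told here lies inside that range. With 0.9 kcal/mol taken off, the electronic barrier met the barrier with zero-point energy within 0.5 kcal/mol in at least four of five counted steps; the same serves for a further step of the class. Checked on this step itself: 18.7 kcal/mol from the rule, 18.8 kcal/mol from the calculation, a distance of 0.1 kcal/mol, inside the margin.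

How often such an estimate holds was counted on some computed cases of the class; for further cases it may hold less often.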